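Given the step `[N:8](CCC[CH2:5][Br:3])(Cc1cc2ccccc2[nH]1)[C@H]1CCCC[C@H]1NC(c1ccccc1)=O>>[nH]1c(cc2ccccc21)C[N+:8]1([C@H]2CCCC[C@H]2NC(=O)c2ccccc2)CCC[CH2:5]1.[Br-:3]`, the forecaster reasoned that a neutral molecule would separate into a cation and an anion. The change drawn is a ring closure in which an amine expels bromide from its own chain. The product cation carries a five-membered ring.

How high should the barrier be? In the gas phase this growing separation of charge should cost energy, the forecaster reasoned. Several features were expected to lower that cost. Closing a five-membered ring should be favourable. The forecaster thought that the amide hydrogen and the indole hydrogen might stabilise the departing bromide. Cation and anion should also stay close, and the polarisable indole ring should add some stabilisation. Contacts within the reactant might offset part of this gain. From these opposing effects the forecaster inferred a single value for the barrier.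

What should the transition state look like? The forecaster pictured it as fairly late, with substantial ionic character. It expected C5-Br3 to be strongly stretched, since the charge should find adequate stabilisation only with bromide largely gone. It expected N8-C5 to be fairly short because of that late character and the tether.

What does the calculation give? Both geometries and energies were produced by OrbMol v2, which is a neural network potential. The zero is the starting minimum, in gas-phase electronic energy.

How much energy does the step cost? The ring closure comes with a -5.4 kcal/mol reaction energy between the two end minima, where the products remain together as an ion pair. The computation yields a barrier that comes to 22.3 kcal/mol. The blind guess of 24.0 kcal/mol for the barrier turned out 1.7 kcal/mol too high. The path was followed from a single initial conformer.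

GFN2-xTB provided the Wiberg bond orders. What of C5-Br3, the bond that breaks? The optimised structures show C5-Br3 measuring 1.95 Å in the path's first minimum. Beside it stands C5-Br3 with a bond order of 0.59 at the saddle point, with a C5-Br3 length of 2.45 Å in the transition state. The forecast of 2.60 Å for C5-Br3 was 0.15 Å too long.

What of N8-C5, the bond that forms? The computed saddle point has N8-C5 with a bond order of 0.29. The two structures that bear on it show N8-C5 of length 1.53 Å in the path's last minimum and an N8-C5 distance of 2.10 Å in the transition structure. The forecast of 2.05 Å for N8-C5 turned out 0.05 Å too short. By both the bond orders and the lengths, the transition state lies earlier than the forecaster pictured. The potential imitates ωB97M-V with def2-TZVPD.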